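Take the bonds you have to make in `c1ccc([C:7]#[N+:3][S-:8])cc1.FC(F)(F)C[C:5]#[CH:9]>>FC(F)(F)C[c:5]1[c:7](-c2ccccc2)[n:3][s:8][cH:9]1`. C7-C5 forms between the carbon that bears the phenyl ring and the alkyne carbon that bears the methylene, and S8-C9 forms between the sulfur and the alkyne carbon that bears the hydrogen. Does anything break? As drawn, nothing does. The product is a five-membered ring with sulfur and nitrogen side by side.

Now the one change. In the alkyne drawn above, a trifluoromethyl group hangs on that methylene. In the second member the alkyne is `[CH:9]#[C:5]COC(F)(F)F`: an oxygen stands between the methylene and the trifluoromethyl group, and the group is now called trifluoromethoxy. Where does that put the change? The methylene sits on C5, a reacting atom, and the varied group sits on the methylene, one atom beyond it. Two questions stand open. Does the barrier move when that oxygen goes in? And do the new bonds look any different at the transition state?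

Start with the barrier. For everything that comes next, unless the sentence names something else, read every energy as electronic energy at ωB97M-V/def2-TZVP on geometries from B3LYP-D3(BJ)/def2-SVP in the gas phase and every barrier as measured from the separated molecules. What does the oxygen do? Going from the trifluoromethyl member to the trifluoromethoxy member lowers the barrier in electronic energy above the separated molecules at ωB97M-V/def2-TZVP//B3LYP-D3(BJ)/def2-SVP in the gas phase by 1.3 kcal/mol, from 11.0 kcal/mol to 9.7 kcal/mol.

Now look at each transition state, with a note on the measure for the bonds: bond orders are Wiberg bond orders in the IAO basis, at B3LYP-D3(BJ)/def2-SVP. The varied group stands on the C5 side. The bond to ask about is C7-C5, and then S8-C9. How do the two stand in each member? At the transition state of the trifluoromethyl member, S8-C9 and C7-C5 are about equally far along, and S8-C9 and C7-C5 are about equally far along at the transition state of the trifluoromethoxy member. And if you set the two structures side by side? The two members are about the same in the C7-C5 distance, the S8-C9 distance, the mean share of their change in bond order that the two forming bonds have made and the synchronicity, all at the transition state. Where on the path does the saddle point sit? The transition state is early in both members.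

Where does the step end? The reaction energy in electronic energy between the separate, relaxed molecules of the two sides at ωB97M-V/def2-TZVP//B3LYP-D3(BJ)/def2-SVP in the gas phase for the trifluoromethoxy member, -88.9 kcal/mol, is lower than that for the trifluoromethyl member, -86.6 kcal/mol.

How far does the effect hang on the method? Put this beside the barriers you met above: the barrier in electronic energy above the separated molecules at B3LYP-D3(BJ)/def2-SVP in the gas phase for the trifluoromethoxy member, 6.1 kcal/mol, is lower than that for the trifluoromethyl member, 7.5 kcal/mol.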